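Can you take me through this reaction from its structures, then tell me how high its barrier is and what margin to keep on another reaction of its class?

Gladly, and we begin with the groups on the reacting atoms, as they stand in the drawing: `C/[CH:9]=[CH:1]/[CH:6]=[CH2:2].N#C[C:3]#[C:7]C#N>>C[C@H:9]1[CH:1]=[CH:6][CH2:2][C:3](C#N)=[C:7]1C#N`. The step drawn here, read from left to right, is a Diels-Alder reaction with an alkyne as the dienophile.

On the left, the diene is a chain of four carbons, C9, C1, C6 and C2, with one double bond between C9 and C1 and another between C6 and C2, joined through the single bond C1-C6. C9 carries a methyl group and one hydrogen, C1 and C6 carry one hydrogen each, and C2 is a methylene end with two hydrogens. The two ends of the diene therefore differ: one bears the methyl group, the other bears none.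

The alkyne has a triple bond between C3 and C7. Each of these two carbons carries a cyano group and neither carries a hydrogen, and apart from their labels the two carbons are alike as drawn.

Now the changes. Two bonds form: C2-C3 is a new bond from the methylene end to one alkyne carbon, and C9-C7 is a new bond from the methyl-bearing end to the other. Four further bonds change their order in the same step. C1-C9 drops to a single bond, and C2-C6 drops to a single bond. C6-C1 rises to a double bond. C3-C7 drops to a double bond.

At the saddle point the six reacting atoms form a ring.

What is new in the product is a six-membered ring of carbon atoms, with a stereocentre at C9, which bears the methyl group, and with the two cyano groups on the ring double bond between C3 and C7.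

B3LYP-D3(BJ)/def2-SVP for energies, geometries and harmonic frequencies alike, ideal gases at 298.15 K and 1 atm each; in this class two molecules meet at the saddle point, and barriers count from the separated molecules. Added here are the changes in zero-point energy and thermal enthalpy and the entropy term, which is minus the temperature times the change in entropy. This reaction's barrier: 8.7 kcal/mol in electronic energy, 21.2 kcal/mol in free energy; the correction is +12.5 kcal/mol. The entropy term alone comes to +12.0 kcal/mol: at the saddle point two molecules move as one unit, and free motion has turned into vibration. 78 reactions counted for the class: a median correction of +12.2 kcal/mol, four in five between +11.3 kcal/mol and +12.6 kcal/mol; here it lies inside that range. Adding 12.2 kcal/mol to the electronic barrier of each of these reactions gave the one in free energy to within 0.9 kcal/mol in at least four cases in five: the margin to keep. This reaction's own sum, 20.9 kcal/mol, misses the computed 21.2 kcal/mol by 0.3 kcal/mol: inside the margin.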